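`C/[CH:4]=[CH:1]/[CH:5]=[CH2:3].O=C/[CH:6]=[CH:7]/Cl`

Six atoms carry all the change in this step: at the saddle point C4, C1, C5, C3, C7 and C6 form a ring of six reacting atoms. What goes into that ring? The diene `[CH2:3]=[CH:5]/[CH:1]=[CH:4]/C` brings C4, C1, C5 and C3, in its s-cis shape. The second molecule, `O=C/[CH:6]=[CH:7]/Cl`, brings C6 and C7. With labels, the whole step is `C/[CH:4]=[CH:1]/[CH:5]=[CH2:3].O=C/[CH:6]=[CH:7]/Cl>>C[C@@H:4]1[CH:1]=[CH:5][CH2:3][C@H:7](Cl)[C@H:6]1C=O`.

What has to happen to the bonds? C3-C7 forms, and C4-C6 forms. C3-C5 drops to a single bond, and C1-C4 drops to a single bond. C7-C6 drops to a single bond as well. C5-C1 rises to a double bond. C4 bears the methyl group, C6 the aldehyde group and C7 the chlorine atom, and all three are stereocentres in `C[C@@H]1C=CC[C@H](Cl)[C@H]1C=O`. The approach treated is the exo one.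

Before any height is quoted, a sceptic asks what kind of number it is and from where it is counted. In what follows, energies are given in electronic energy at B3LYP-D3(BJ)/def2-SVP in the gas phase, unless something else is named, and a barrier is counted from the separated molecules. The saddle point and the minima on both sides were optimised at B3LYP-D3(BJ)/def2-SVP; every other level enters as a single point on those geometries. How high is the barrier at the geometry's own level? The answer is a barrier of 10.9 kcal/mol in electronic energy above the separated molecules at B3LYP-D3(BJ)/def2-SVP in the gas phase.

How far can one such number be trusted as the barrier of this step? What comes out with another functional and a basis set of its own? The single points yield a barrier of 13.3 kcal/mol in electronic energy above the separated molecules at M06-2X/6-31G(d)//B3LYP-D3(BJ)/def2-SVP in the gas phase. And with the same functional in the triple-zeta basis? Here the result is a barrier of 17.3 kcal/mol in electronic energy above the separated molecules at M06-2X/def2-TZVP//B3LYP-D3(BJ)/def2-SVP in the gas phase. The remaining level keeps the basis set of the geometry, and it returns a barrier of 14.9 kcal/mol in electronic energy above the separated molecules at ωB97X-D/def2-SVP//B3LYP-D3(BJ)/def2-SVP in the gas phase.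

Is the energy of the whole step as sensitive to the level as its height? At the geometry's own level the calculation finds a -42.9 kcal/mol reaction energy in electronic energy between the separate, relaxed molecules of the two sides at B3LYP-D3(BJ)/def2-SVP in the gas phase. The next level has a -49.8 kcal/mol reaction energy in electronic energy between the separate, relaxed molecules of the two sides at M06-2X/6-31G(d)//B3LYP-D3(BJ)/def2-SVP in the gas phase. Then comes a -42.7 kcal/mol reaction energy in electronic energy between the separate, relaxed molecules of the two sides at M06-2X/def2-TZVP//B3LYP-D3(BJ)/def2-SVP in the gas phase. The list closes with a -50.6 kcal/mol reaction energy in electronic energy between the separate, relaxed molecules of the two sides at ωB97X-D/def2-SVP//B3LYP-D3(BJ)/def2-SVP in the gas phase.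

What remains to be known is how each barrier stands against that of the geometry's own level, in the same order. To begin, in electronic energy in the gas phase, the change from B3LYP-D3(BJ)/def2-SVP to M06-2X/6-31G(d)//B3LYP-D3(BJ)/def2-SVP raises the barrier, counted from the separated molecules, by 2.3 kcal/mol. Next, in electronic energy in the gas phase, the change from B3LYP-D3(BJ)/def2-SVP to M06-2X/def2-TZVP//B3LYP-D3(BJ)/def2-SVP raises the barrier, counted from the separated molecules, by 6.3 kcal/mol. Finally, in electronic energy in the gas phase, the change from B3LYP-D3(BJ)/def2-SVP to ωB97X-D/def2-SVP//B3LYP-D3(BJ)/def2-SVP raises the barrier, counted from the separated molecules, by 4.0 kcal/mol.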